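`C=C[C:1]#[N+:3][O-:5].C/[CH:2]=[N:8]/c1ccc(F)cc1`

Notes to self on what "the barrier" means, worked through one step. Start with the drawing. C1 is the nitrile oxide carbon: it carries a vinyl group and has a triple bond to N3, and N3 carries O5, with the formal positive charge on N3 and the formal negative charge on O5. In the imine, C2 holds a methyl group and one hydrogen and is double-bonded to N8, and N8 holds a phenyl ring with fluorine para to the nitrogen. So the vinyl group sits directly on one reacting carbon, the methyl group on the other, and the aryl ring on the reacting nitrogen.

The reaction as drawn: `C=C[C:1]#[N+:3][O-:5].C/[CH:2]=[N:8]/c1ccc(F)cc1>>C=C[C:1]1=[N:3][O:5][C@H:2](C)[N:8]1c1ccc(F)cc1`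

As drawn, from left to right, this step is a 1,3-dipolar cycloaddition of a nitrile oxide to an imine.

Reading the two sides, two bonds form: C1-N8 and O5-C2. N8-C2 drops to a single bond, and C1-N3 is drawn as a double bond in the product. C1, N3, O5, C2 and N8 make up a ring of five atoms in the product.

One saddle point lies between these two ends. How high is it? And which number does "the barrier" refer to: which kind of energy, and which standard state? How far apart do those numbers lie?

First the convention for these notes: the level is ωB97M-V/def2-TZVP//B3LYP-D3(BJ)/def2-SVP in the gas phase and the energies are given in electronic energy, unless something else is named; a barrier is counted from the separated molecules.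

Start from the bare number. The step has a barrier of 7.8 kcal/mol in electronic energy above the separated molecules at ωB97M-V/def2-TZVP//B3LYP-D3(BJ)/def2-SVP in the gas phase. Next on the list is a barrier of 8.8 kcal/mol in electronic energy with zero-point energy above the separated molecules at ωB97M-V/def2-TZVP//B3LYP-D3(BJ)/def2-SVP in the gas phase. Then comes a barrier of 8.2 kcal/mol in enthalpy above the separated molecules at ωB97M-V/def2-TZVP//B3LYP-D3(BJ)/def2-SVP in the gas phase. Going from electronic energy to enthalpy at B3LYP-D3(BJ)/def2-SVP in the gas phase moves the barrier, counted from the separated molecules, by 0.4 kcal/mol, which counts as about the same.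

Now the step to free energy. Its activation value is the cost of going from the reactants to the transition state at a stated temperature and standard state, and it is the quantity that enters a rate constant through transition state theory. The calculation has a barrier of 22.0 kcal/mol in free energy (harmonic, 1 atm) above the separated molecules at ωB97M-V/def2-TZVP//B3LYP-D3(BJ)/def2-SVP in the gas phase. Going from electronic energy to free energy (harmonic, 1 atm) at B3LYP-D3(BJ)/def2-SVP in the gas phase raises the barrier, counted from the separated molecules, by 14.2 kcal/mol.

Next, the treatment of the low modes. Handling them after Grimme brings a barrier of 22.6 kcal/mol in free energy (low modes after Grimme, 1 atm) above the separated molecules at ωB97M-V/def2-TZVP//B3LYP-D3(BJ)/def2-SVP in the gas phase. Going from electronic energy to free energy (low modes after Grimme, 1 atm) at B3LYP-D3(BJ)/def2-SVP in the gas phase raises the barrier, counted from the separated molecules, by 14.8 kcal/mol.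

Last comes the standard state. With harmonic modes, the molar standard state brings a barrier of 20.1 kcal/mol in free energy (harmonic, 1 M) above the separated molecules at ωB97M-V/def2-TZVP//B3LYP-D3(BJ)/def2-SVP in the gas phase. With the Grimme treatment, it brings a barrier of 20.7 kcal/mol in free energy (low modes after Grimme, 1 M) above the separated molecules at ωB97M-V/def2-TZVP//B3LYP-D3(BJ)/def2-SVP in the gas phase.

Now the far end of the path. The step has a reaction energy of -27.6 kcal/mol in electronic energy between the minima at the two ends of the path at B3LYP-D3(BJ)/def2-SVP in the gas phase. It also has a reaction energy of -35.6 kcal/mol in electronic energy between the minima at the two ends of the path at ωB97M-V/def2-TZVP//B3LYP-D3(BJ)/def2-SVP in the gas phase.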